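At the reactant end of the path every bond stands as drawn. The alcohol `C[CH2:3][OH:5]` carries H5 on its oxygen O5 and H3 on its carbon C3, which also bears a methyl group and one further hydrogen. The imine `C/[N:9]=[CH:6]/CCOC(C)=O` has a double bond between C6 and N9; N9 bears a methyl group, and C6 bears one hydrogen and a chain of two methylene groups that leads to the oxygen of an acetate ester. With labels on the reacting atoms, the step is `C[CH2:3][OH:5].CC(=O)OCC/[CH:6]=[N:9]/C>>C[CH:3]=[O:5].CC(=O)OCC[CH2:6][NH:9]C`. As drawn, from left to right, this step is an uncatalysed transfer of two hydrogens from an alcohol to an imine.

Reading the two sides against each other gives the bonds that change. H3 leaves C3 and arrives on C6, so H3-C3 breaks and H3-C6 forms. H5 leaves O5 and arrives on N9, so O5-H5 breaks and H5-N9 forms. The two hydrogens thus depart from neighbouring atoms of the alcohol and land on neighbouring atoms of the imine. C3-O5 rises to a double bond in the aldehyde `C[CH:3]=[O:5]`, and C6-N9 drops to a single bond in the secondary amine `C[NH:9][CH2:6]CCOC(C)=O`, which holds the former H3 on C6 and the former H5 on N9. The ester group carries no label and stands the same on both sides.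

For the progress of these bonds, bond orders are Wiberg bond orders in the IAO basis. For the energies, unless something else is named, barriers are counted from the complex of the two partners and given in electronic energy, in the gas phase, at B3LYP-D3(BJ)/def2-SVP. The atoms to look at near the start of the stretch are H3 and H5: at 5% of the stretch of the path in which the bonds change, the electronic energy at B3LYP-D3(BJ)/def2-SVP in the gas phase is 15.8 kcal/mol above the complex of the two partners, with H3-C6 at 1.88 Å (bond order 0.06), H5-N9 at 1.61 Å (0.15), H3-C3 at 1.11 Å (0.88), O5-H5 at 0.99 Å (0.72).

Where does the transition state lie? The transition state lies at 44% of the stretch of the path in which the bonds change. How high is the barrier? The climb comes out as a barrier of 31.7 kcal/mol above the complex of the two partners, in electronic energy at B3LYP-D3(BJ)/def2-SVP in the gas phase. Beside it stands a barrier of 37.6 kcal/mol above the complex of the two partners, in electronic energy at ωB97M-V/def2-TZVP//B3LYP-D3(BJ)/def2-SVP in the gas phase. How far have the four bonds come at the transition state? The four forming and breaking bonds have made 49% of their change in bond order at the transition state, on average: by that measure (under 40% early, over 60% late) it is central; where it lies on the way, in per cent of the stretch, is another measure. The path has a single stage.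

On the product side of the transition state, the bonds to look at are again H3-C6, H5-N9, H3-C3 and O5-H5: at 96% of the stretch of the path in which the bonds change, the electronic energy at B3LYP-D3(BJ)/def2-SVP in the gas phase is 8.9 kcal/mol above the complex of the two partners, with H3-C6 at 1.12 Å (bond order 0.86), H5-N9 at 1.02 Å (0.85), H3-C3 at 1.90 Å (0.06), O5-H5 at 1.79 Å (0.05). The point at 96% of that stretch is not the path's end: its energy stands 9.3 kcal/mol above the minimum at the product end of the path. The calculation gives a reaction energy of -0.4 kcal/mol between the minima at the two ends of the path, in electronic energy at B3LYP-D3(BJ)/def2-SVP in the gas phase.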